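How far along its path does the saddle point of this step lie, and where does that put it among steps of its kind?

Let us start with what the drawing offers, and with the groups at the reacting atoms: `C/[N+:9]([CH2-:4])=[CH:5]/C#N.CO[CH:2]=[CH2:7]>>CO[C@H:2]1[CH2:4][N:9](C)[C@H:5](C#N)[CH2:7]1`. In the ylide `[CH2-:4]/[N+:9](C)=[CH:5]\C#N`, the central atom is N9, drawn with a positive formal charge and carrying a methyl group. N9 has two carbon neighbours that react. C4 is a methylene end, drawn with a negative formal charge, and hydrogens are its only other substituents. C5 bears one hydrogen and a cyano group, and a double bond joins it to N9 as drawn. So the two ends of this three-atom unit differ: one end carries a substituent and the other carries none. The alkene `[CH2:7]=[CH:2]OC` has two reacting carbons as well, and they share its double bond. C2 bears a methoxy group, attached through oxygen, and one hydrogen. C7 is a plain methylene end.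

The step drawn here, read from left to right, is a 1,3-dipolar cycloaddition of an azomethine ylide to an alkene.

Now follow the atoms across the arrow. The methylene end C4 of the ylide meets C2, the alkene carbon with the methoxy group, and C4-C2 forms. C5, the carbon with the cyano group, meets the methylene end C7 of the alkene, and C5-C7 forms. C7-C2 drops to a single bond. C4-N9 is drawn single on both sides of the arrow, so the drawing alone says nothing of it. Nothing comes apart in the drawing: every atom of both molecules stays in the product `CO[C@@H]1C[C@@H](C#N)N(C)C1`.

Walk around that product: C2, C4, N9, C5, C7 and back to C2. This is a five-membered ring with one nitrogen in it. The methoxy group stays on C2, the cyano group stays on C5, and the methyl group stays on N9. N9 now has three single bonds, to its methyl group, to C4 and to C5, and it carries no formal charge. C4 and C7 are ring methylene groups. C7 stands between the two carbons that bear substituents, while C4 stands between C2 and N9. Both C2 and C5 are drawn with a defined configuration. The transition state of this step has the endo shape.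

A bond's progress is the share made of its change in Wiberg bond order from end to end of the path; the energies, electronic, in the gas phase, at B3LYP-D3(BJ)/def2-SVP, count from the complex of the two partners. The step has a barrier of 8.7 kcal/mol and a reaction energy of -44.8 kcal/mol. The saddle point in numbers: C5-C7 2.43 Å (bond order 0.27) and C4-C2 2.29 Å (bond order 0.33). At the saddle point the two forming bonds have come 30% of their way on the mean; its class, 258 steps computed alike, has a median of 27%, with eight of ten from 20% to 30%: this step lies at the upper edge of that span, within a point of its end. Halved at the median of their reaction energies, -43.0 kcal/mol, these steps show a median of 26% at the saddle points of the more downhill half and of 27% in the other half: within a point of each other: in this class the two halves do not part; this step is of the more downhill half. Its class beside two others computed alike, in the order of their median reaction energies; each gives that median and the median of how far the bonds have come at the saddle points: this step's own class, 258 steps: -43.0 kcal/mol, 27%; 209 steps of the kind a four-electron ring opening of a 2H-oxete: -27.6 kcal/mol, 48%; 210 steps of the kind a Diels-Alder reaction of an azine with an alkene: -7.0 kcal/mol, 42%. A next step of this step's class has 7 points to allow for around the class's median: eight of ten or more of its steps keep within that. For steps of this kind the more reliable ωB97M-V/def2-TZVP puts the reaction energy about 9 kcal/mol lower than B3LYP-D3(BJ)/def2-SVP does, which would make it about -54 kcal/mol for this step. At ωB97M-V/def2-TZVP the median reaction energy for this step's class would be about -52 kcal/mol in place of -43.0 kcal/mol. At ωB97M-V/def2-TZVP the median reaction energy for the Diels-Alder reaction of an azine with an alkene would be about -13 kcal/mol in place of -7.0 kcal/mol.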